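`C[C@@]1(S(C)(=O)=O)C[C@:2]2(C)[N:5]=[N:4][C@H:6]1[N:3]=[N:8]2`

Two bonds have to be broken in this step, C2-N8 and N3-C6, and no bond has to be made between atoms that are apart in the reactant. What has to be made is bond order. In the bicyclic reactant `C[C@@]1(S(C)(=O)=O)C[C@:2]2(C)[N:5]=[N:4][C@H:6]1[N:3]=[N:8]2`, C2 and C6 are the bridgeheads, and three bridges join them: one through N5 and N4, one through N8 and N3, and one through a methylene group and a quaternary carbon. That quaternary carbon bears a methyl group and a methylsulfonyl group; C2 carries a methyl group and C6 a hydrogen. C2-N5 rises to a double bond, C6-N4 rises to a double bond, N4-N5 drops to a single bond, and N8-N3 rises to a triple bond. The bridge of N3 and N8 leaves as dinitrogen, `N#N`, and the six-membered ring of `C[C:2]1=[N:5][N:4]=[CH:6][C@](C)(S(C)(=O)=O)C1` stays behind, with a double, a single and a double bond along C2, N5, N4 and C6.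

The saddle point and the minima on both sides were optimised at B3LYP-D3(BJ)/def2-SVP in the gas phase, and every other level here is a single point on those geometries. How high is the barrier at each level, and how far apart do the numbers lie? Throughout, energies are given in electronic energy at B3LYP-D3(BJ)/def2-SVP in the gas phase, unless something else is named, and a barrier is counted from the reactant at its lowest located minimum. The level of the geometries has a barrier of 7.7 kcal/mol in electronic energy above the reactant at its lowest located minimum at B3LYP-D3(BJ)/def2-SVP in the gas phase. The same basis set with the first functional alone gives a barrier of 7.4 kcal/mol in electronic energy above the reactant at its lowest located minimum at B3LYP/def2-SVP//B3LYP-D3(BJ)/def2-SVP in the gas phase. A change of basis set brings a barrier of 6.6 kcal/mol in electronic energy above the reactant at its lowest located minimum at B3LYP-D3(BJ)/def2-TZVP//B3LYP-D3(BJ)/def2-SVP in the gas phase. A second functional on that basis set gives a barrier of 10.2 kcal/mol in electronic energy above the reactant at its lowest located minimum at PBE0-D3(BJ)/def2-TZVP//B3LYP-D3(BJ)/def2-SVP in the gas phase. A third functional, on a basis set of its own, gives a barrier of 10.2 kcal/mol in electronic energy above the reactant at its lowest located minimum at M06-2X/6-31G(d)//B3LYP-D3(BJ)/def2-SVP in the gas phase.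

How much energy separates the two sides of the step? The level of the geometries has a -35.2 kcal/mol reaction energy in electronic energy between the separate, relaxed molecules of the two sides at B3LYP-D3(BJ)/def2-SVP in the gas phase. In the same sequence stands a -40.4 kcal/mol reaction energy in electronic energy between the separate, relaxed molecules of the two sides at B3LYP/def2-SVP//B3LYP-D3(BJ)/def2-SVP in the gas phase. Then comes a -40.9 kcal/mol reaction energy in electronic energy between the separate, relaxed molecules of the two sides at B3LYP-D3(BJ)/def2-TZVP//B3LYP-D3(BJ)/def2-SVP in the gas phase. Next comes a -30.7 kcal/mol reaction energy in electronic energy between the separate, relaxed molecules of the two sides at PBE0-D3(BJ)/def2-TZVP//B3LYP-D3(BJ)/def2-SVP in the gas phase. The sequence closes with a -34.7 kcal/mol reaction energy in electronic energy between the separate, relaxed molecules of the two sides at M06-2X/6-31G(d)//B3LYP-D3(BJ)/def2-SVP in the gas phase.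

What is each shift of the barrier against the level of the geometries? The dispersion term has a line of its own: at B3LYP-D3(BJ)/def2-SVP, in electronic energy, the D3(BJ) dispersion term moves the barrier, counted from the reactant at its lowest located minimum, by 0.2 kcal/mol, which counts as about the same. The change of basis set comes next: set against B3LYP-D3(BJ)/def2-SVP, B3LYP-D3(BJ)/def2-TZVP//B3LYP-D3(BJ)/def2-SVP lowers the barrier, counted from the reactant at its lowest located minimum, by 1.1 kcal/mol, both in electronic energy in the gas phase. For the second functional, set against B3LYP-D3(BJ)/def2-SVP, PBE0-D3(BJ)/def2-TZVP//B3LYP-D3(BJ)/def2-SVP raises the barrier, counted from the reactant at its lowest located minimum, by 2.6 kcal/mol, both in electronic energy in the gas phase. For the third, set against B3LYP-D3(BJ)/def2-SVP, M06-2X/6-31G(d)//B3LYP-D3(BJ)/def2-SVP raises the barrier, counted from the reactant at its lowest located minimum, by 2.6 kcal/mol, both in electronic energy in the gas phase.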